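`O=c1o[cH:8][cH:7][cH:5][c:1]1Cl.O=[N+]([O-])c1ccc([C:2]#[CH:6])cc1>>O=C1O[C@@H:8]2[CH:7]=[CH:5][C@@:1]1(Cl)[C:2](c1ccc([N+](=O)[O-])cc1)=[CH:6]2`

`O=c1o[cH:8][cH:7][cH:5][c:1]1C(F)(F)F.O=[N+]([O-])c1ccc([C:2]#[CH:6])cc1>>O=C1O[C@H:8]2[CH:7]=[CH:5][C@:1]1(C(F)(F)F)[C:2](c1ccc([N+](=O)[O-])cc1)=[CH:6]2`

The two reactions shown share their class: either one, taken from left to right as drawn, is a Diels-Alder reaction of a 2-pyrone with an alkyne.

The chloro member and the trifluoromethyl member share one partner on the left-hand side: a terminal alkyne whose triple bond joins C2, which bears a para-nitrophenyl group, to C6, which bears hydrogen. Beside it in each reaction stands a substituted pyrone, a six-membered ring of five carbons and one oxygen that carries a carbonyl group. The ring oxygen stands between the carbonyl carbon and C8; C7 and C5 link C8 to C1, and C1 is bonded to the carbonyl carbon. The right-hand side of each reaction is a single bicyclic molecule with C1 and C8 as its bridgeheads. It has two bonds that the left-hand side lacks: C1-C2 forms, and C8-C6 forms. None of the bonds between atoms on the left-hand side is gone, but several change their drawn order. C1-C5 drops to a single bond, C7-C8 drops to a single bond, and C5-C7 rises to a double bond. C2-C6 is a triple bond on the left-hand side and a double bond on the right-hand side. The one group that is changed stands on C1: a chlorine atom in the chloro member, and a trifluoromethyl group, bonded through its carbon, in the trifluoromethyl member. On the left-hand side the group sits on this ring carbon, directly on an atom whose bonds change. On the right-hand side it sits on the same atom, now a bridgehead, next to C2 and C5.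

The four reaction energies are electronic energies, computed for the gas phase; at neither level is a structure relaxed again: reactants and products stand as optimised at B3LYP-D3(BJ)/def2-SVP; one definition serves both members: right-hand side less left-hand side, taken between the separate, relaxed molecules of the two sides; which member has the lower, that is the more negative, reaction energy is said only for differences above 1.0 kcal/mol.

The chloro member's reaction energy at B3LYP-D3(BJ)/def2-SVP amounts to -33.9 kcal/mol, the trifluoromethyl member's to -33.6 kcal/mol; with a difference of 0.3 kcal/mol no lower member is named.

At B3LYP-D3(BJ)/def2-TZVP the chloro member shows a reaction energy of -26.5 kcal/mol, the trifluoromethyl member one of -25.3 kcal/mol; the two differ by 1.2 kcal/mol, with the chloro member the lower.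

Subtracting the chloro member's reaction energy from the trifluoromethyl member's gives the energy of a formal exchange: the trifluoromethyl member's reaction forwards, the chloro member's backwards.

The step from B3LYP-D3(BJ)/def2-SVP to B3LYP-D3(BJ)/def2-TZVP changes the reaction energy of the chloro member by +7.4 kcal/mol and that of the trifluoromethyl member by +8.3 kcal/mol; the difference was +0.3 kcal/mol and becomes +1.2 kcal/mol: a change of 0.9 kcal/mol.

For this class the count runs over 533 pairs, which draw on 315 reactions: by size, reaction energies shift by 7.0 kcal/mol in the median and differences change by 0.5 kcal/mol; eight in ten differences change by no more than 1.0 kcal/mol; ranking is possible at B3LYP-D3(BJ)/def2-SVP for 414 pairs: at B3LYP-D3(BJ)/def2-TZVP the ranking comes out the same in 377, opposite in none, too close to call in 37; the pairs counted for the class include this pair.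

On a further pair from this class, take the difference at B3LYP-D3(BJ)/def2-TZVP to be its value at B3LYP-D3(BJ)/def2-SVP: within 1.0 kcal/mol of that value eight times out of ten; the ranking is kept in 377 of 414 ranked pairs; a difference changes by 0.5 kcal/mol in the median, a reaction energy on its own shifts by 7.0 kcal/mol: at least twice as much; the 1.0 kcal/mol reflects how the differences scatter, not how accurate either level is.

Held against that rule, this pair's difference changes by 0.9 kcal/mol, within the rule's 1.0 kcal/mol; no ranking can be given at B3LYP-D3(BJ)/def2-SVP; at B3LYP-D3(BJ)/def2-TZVP the chloro member is the lower.

How often such an estimate holds was counted on some computed cases of the class; for further cases it may hold less often.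

B3LYP-D3(BJ)/def2-TZVP puts the reaction energies too high: on the same geometries ωB97M-V/def2-TZVP gives -36.6 kcal/mol for the chloro member and -36.2 kcal/mol for the trifluoromethyl member.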